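Which bonds have to be made and broken in `COC(OC)[CH2:6][C:8][N:9](C)C>>COC(OC)/[CH:6]=[CH:8]\[N:9](C)C`? H6-C8 forms and H6-C6 breaks, and C6-C8 rises to a double bond.

As drawn, from left to right, this step is a 1,2-shift of hydrogen in a singlet carbene.

What is the molecule on the left? It is an open chain with its carbene centre at C8. As drawn, C8 carries two bonds, one to C6 and one to N9, and no hydrogen. N9 is an amine nitrogen with two methyl groups.

What stands at the carbon that gives up the hydrogen? C6 is a methylene carbon, bearing H6 and a second hydrogen. Its other neighbour is an acetal carbon, which carries two methoxy groups and one hydrogen.

What is the molecule on the right? It is an enamine, with C6 and C8 as its two alkene carbons. C8 holds the former H6 and N9 beside its double bond, and C6 holds its remaining hydrogen and the acetal carbon. The drawing places N9 and the acetal carbon on the same side of that double bond, in a cis arrangement.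

All energies are electronic energies in the gas phase; one set of geometries, optimised at B3LYP-D3(BJ)/def2-SVP, serves both levels; each reaction energy is taken between the reactant and the product, each at its lowest located minimum.

From M06-2X/def2-TZVP to ωB97M-V/def2-TZVP this step's reaction energy goes from -29.9 kcal/mol to -28.1 kcal/mol; that is a shift of +1.8 kcal/mol.

Over 117 counted steps of this class, the median shift is +2.5 kcal/mol and eight of ten fall between +1.8 kcal/mol and +3.1 kcal/mol; this step is among those counted and lies at the lower end of that span.

For a further step of this class, add 2.5 kcal/mol to its reaction energy at M06-2X/def2-TZVP to estimate the one at ωB97M-V/def2-TZVP, allowing 0.7 kcal/mol, that span's farthest reach from its median; that margin is on the change of level alone.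

For this step the rule yields -29.9 kcal/mol plus 2.5 kcal/mol, that is -27.4 kcal/mol, where ωB97M-V/def2-TZVP gives -28.1 kcal/mol; the difference, 0.7 kcal/mol, is inside the margin.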